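`C/[N+:2]([CH2-:7])=[CH:6]/C#N.CO[C:1]#[C:3]C`

Two bonds have to be made. C6-C1 forms. C7-C3 forms. Nothing is marked as breaking, so I only have to join two molecules at two places.

I look at the partners. One is `C/[N+:2]([CH2-:7])=[CH:6]/C#N`. N2 carries the positive charge, a methyl group, and two carbon neighbours. C7 is the methylene end with the negative charge. C6 is the other neighbour of N2, and it bears the cyano group. So C7, N2 and C6 are a chain of three atoms.

The other partner is `CO[C:1]#[C:3]C`. C1 and C3 are joined by a triple bond. C1 bears the methoxy group. C3 bears a methyl group.

Now I join them. The cyano-bearing carbon goes to the methoxy-bearing carbon. The methylene end goes to the methyl-bearing carbon. Three atoms from one partner and two from the other close a ring. The product is `CO[C:1]1=[C:3](C)[CH2:7][N:2](C)[C@@H:6]1C#N`, a five-membered ring as drawn. The formal charges are gone. In the drawing, C1-C3 is now a double bond inside the ring, and N2-C6 is now a single bond.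

That is the step. Next I need energies, and I fix the convention once: the level is B3LYP-D3(BJ)/def2-SVP in the gas phase and the energies are given in electronic energy, unless something else is named; a barrier is counted from the complex of the two partners.

How high is the barrier where the geometries were found? The calculation finds an 11.2 kcal/mol barrier in electronic energy above the complex of the two partners at B3LYP-D3(BJ)/def2-SVP in the gas phase. What lies at the far end of the path? There I get a reaction energy of -69.5 kcal/mol in electronic energy between the minima at the two ends of the path at B3LYP-D3(BJ)/def2-SVP in the gas phase.

The saddle point and the minima on both sides stay as they were optimised. Every other level is a single point on them. What does each one say about this barrier? By how much does the number differ?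

I keep the same functional and change the basis set. The single points return a 10.1 kcal/mol barrier in electronic energy above the complex of the two partners at B3LYP-D3(BJ)/6-31G(d)//B3LYP-D3(BJ)/def2-SVP in the gas phase. As for the shift, going from B3LYP-D3(BJ)/def2-SVP to B3LYP-D3(BJ)/6-31G(d)//B3LYP-D3(BJ)/def2-SVP, in electronic energy in the gas phase, lowers the barrier, counted from the complex of the two partners, by 1.1 kcal/mol. The end of the path comes with a reaction energy of -71.8 kcal/mol in electronic energy between the minima at the two ends of the path at B3LYP-D3(BJ)/6-31G(d)//B3LYP-D3(BJ)/def2-SVP in the gas phase.

On to the next basis set. Here I read an 11.9 kcal/mol barrier in electronic energy above the complex of the two partners at B3LYP-D3(BJ)/def2-TZVP//B3LYP-D3(BJ)/def2-SVP in the gas phase. Against the geometry's own level, going from B3LYP-D3(BJ)/def2-SVP to B3LYP-D3(BJ)/def2-TZVP//B3LYP-D3(BJ)/def2-SVP, in electronic energy in the gas phase, moves the barrier, counted from the complex of the two partners, by 0.7 kcal/mol, which counts as about the same. The product side has a reaction energy of -64.4 kcal/mol in electronic energy between the minima at the two ends of the path at B3LYP-D3(BJ)/def2-TZVP//B3LYP-D3(BJ)/def2-SVP in the gas phase.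

One level is left, with another functional and another basis set. It yields an 11.3 kcal/mol barrier in electronic energy above the complex of the two partners at M06-2X/6-311+G(d,p)//B3LYP-D3(BJ)/def2-SVP in the gas phase. For the two ends of the path it comes to a reaction energy of -70.9 kcal/mol in electronic energy between the minima at the two ends of the path at M06-2X/6-311+G(d,p)//B3LYP-D3(BJ)/def2-SVP in the gas phase. And the shift: going from B3LYP-D3(BJ)/def2-SVP to M06-2X/6-311+G(d,p)//B3LYP-D3(BJ)/def2-SVP, in electronic energy in the gas phase, moves the barrier, counted from the complex of the two partners, by 0.1 kcal/mol, which counts as about the same.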